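The forecaster pictured one water molecule handing a proton along on seeing `C/C(F)=[C:1](/[NH2+:4]c1ccc(Cl)cc1)[O-:3].[OH2:5]>>C/C(F)=[C:1](/[NH:4]c1ccc(Cl)cc1)[OH:3].[OH2:5]`. As drawn, from left to right, this step is a proton transfer step of an addition of a nitrogen nucleophile to a heterocumulene (the proton moves in the zwitterion over one relay molecule). Partner A is `C/C(F)=[C:1](\[O-:3])[NH2+:4]c1ccc(Cl)cc1`, which bears C1, O3, N4 and H4, and partner B is `[OH2:5]`, which bears O5 and H5. Read off the drawing, N4 carries H4 and a positive charge, O3 carries a negative charge, and both stand on C1. The chlorophenyl group stands on N4, while the fluorine and the methyl group share the other alkene carbon. H4-N4 breaks and H4-O5 forms, while O5-H5 breaks and O3-H5 forms, so the water oxygen O5 takes on one hydrogen and gives up another. On the product side neither N4 nor O3 bears a formal charge, and the carbon-carbon double bond at C1 is still drawn.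

The forecaster reasoned that the chlorophenyl group should make H4 quite acidic, and it expected H4 to leave N4 readily. The forecaster judged that O3 should be a strong base that pulls H5 toward it. The forecaster reasoned that O5 would need to take positive character from H4 before it released H5. The forecaster expected O5-H5 to be stretched only somewhat at the transition state, and it expected O3-H5 to be still long. The forecaster argued that the step should run downhill by cancelling the charges, and it concluded that the transition state should look like the reactant side and be early. The forecaster pictured the two partners settling into a complex below the separated molecules, and it expected the saddle point to stand only a little above that complex. The forecaster inferred a barrier above the separated molecules from that.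

Now to the calculated path. The calculation locates a saddle point with a single imaginary frequency of 1444i cm-1, and the path runs in one stage.

How far has H5 travelled toward O3 at that point? The optimised structure has O3-H5 at 1.27 Å at the transition state, and the path ends with O3-H5 at 0.99 Å at the product end of the path. The blind forecast of 1.40 Å for O3-H5 at the transition state came out 0.13 Å too long. On the water side of the same proton, the path opens with O5-H5 at 0.99 Å at the reactant end of the path, and the saddle point has O5-H5 at 1.17 Å at the transition state. The forecast of 1.08 Å for O5-H5 came out 0.09 Å too short, which counts as a hit. The other proton, H4, stands in the optimised structure with H4-N4 at 1.25 Å and H4-O5 at 1.27 Å.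

Lengths alone give only part of the answer on how far each bond has come. By bond order is meant the Wiberg bond order in the IAO basis, by charge the IAO charge, at B3LYP-D3(BJ)/ma-def2-SVP (with p functions on hydrogen). The bond order of H4-N4 at the transition state, 0.48, and that of O5-H5, 0.49, are about the same. The bond order of H4-O5 at the transition state, 0.40, and that of O3-H5, 0.39, are about the same. Counted against the whole path, H4-N4 has made 38% of its change in bond order at the transition state, and H4-O5 has made 40% of its change in bond order. On the other proton, O5-H5 has made 42% of its change in bond order, and O3-H5 has made 44% of its change in bond order. On average the four forming and breaking bonds stand at 41% of their change in bond order. The blind forecast that the transition state would be early does not hold: the transition state is central.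

And what does the step cost? For the energies, unless something else is named, an energy here is an electronic energy at ωB97M-V/def2-TZVP on geometries from B3LYP-D3(BJ)/ma-def2-SVP (with p functions on hydrogen) in a conductor-like polarizable continuum model of water, and a barrier is counted from the separated molecules; the geometries were optimised in that medium too. To reach the saddle geometry, partner A takes on an electronic distortion energy of partner A of 19.1 kcal/mol at B3LYP-D3(BJ)/ma-def2-SVP (with p functions on hydrogen) in a conductor-like polarizable continuum model of water. Partner B takes on an electronic distortion energy of partner B of 16.3 kcal/mol at B3LYP-D3(BJ)/ma-def2-SVP (with p functions on hydrogen) in a conductor-like polarizable continuum model of water. Against these stands an electronic interaction energy of -36.1 kcal/mol between the two distorted partners at the transition state at B3LYP-D3(BJ)/ma-def2-SVP (with p functions on hydrogen) in a conductor-like polarizable continuum model of water. Across the whole step the calculation has a reaction energy of -14.2 kcal/mol in electronic energy between the separate, relaxed molecules of the two sides at ωB97M-V/def2-TZVP//B3LYP-D3(BJ)/ma-def2-SVP (with p functions on hydrogen) in a conductor-like polarizable continuum model of water. The climb from the complex comes out as a 7.9 kcal/mol barrier in electronic energy above the complex of the two partners at ωB97M-V/def2-TZVP//B3LYP-D3(BJ)/ma-def2-SVP (with p functions on hydrogen) in a conductor-like polarizable continuum model of water. From the separated molecules the step needs a 0.2 kcal/mol barrier in electronic energy above the separated molecules at ωB97M-V/def2-TZVP//B3LYP-D3(BJ)/ma-def2-SVP (with p functions on hydrogen) in a conductor-like polarizable continuum model of water. The blind forecast of 4.0 kcal/mol for the barrier in electronic energy above the separated molecules at ωB97M-V/def2-TZVP//B3LYP-D3(BJ)/ma-def2-SVP (with p functions on hydrogen) in a conductor-like polarizable continuum model of water came out 3.8 kcal/mol too high.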